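The forecaster could see the two drawn structures, the bonds that change, the level of theory and the medium; it could see no energy, no length and no bond order from the calculation. The reactant `COC/[CH:8]=[CH:4]\[O:7][CH2:6][CH:5]=[CH2:2]` has an allyl group on O7 and a double bond between C4 and C8, and C8 also carries a methoxymethyl group. The product `COC[C@H:8]([CH2:2][CH:5]=[CH2:6])[CH:4]=[O:7]` is an aldehyde in which C8 is a stereocentre bonded to C2. Reading one drawing against the other, C8-C2 forms and O7-C6 breaks. C4-O7 rises to a double bond, as does C6-C5. C8-C4 drops to a single bond, and so does C5-C2. The atoms C8, C4, O7, C6, C5 and C2 make up a ring of six atoms at the transition state, and its shape is a chair.

The forecaster reasoned that the methoxymethyl group on C8 would change the electronic character of the step very little. It expected only a slight shift of the barrier relative to an unsubstituted system. The forecaster thought that gathering the substituted chain into the chair would cost some conformational energy, so the barrier should be raised slightly by that cost. For the geometry, the forecaster pictured a mildly dissociative rearrangement. The carbon-oxygen bond was expected to be stretched already at the transition state, while the carbon-carbon bond should still be long. Breaking and forming were expected to run nearly synchronously. The forecaster judged the bonding changes to be balanced between the reactant side and the product side, and it judged the reaction to be exothermic but not strongly so. The transition state should therefore be neither reactant-like nor product-like.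

The geometry comes first. The breaking bond starts with O7-C6 measuring 1.42 Å at the reactant end of the path, and the optimised saddle point has O7-C6 measuring 1.92 Å at the transition state. For this bond, the forecast of 1.92 Å for O7-C6 was exactly right, which counts as a hit. The forming bond is found with C8-C2 measuring 2.37 Å, and the path ends with C8-C2 measuring 1.55 Å at the product end of the path. The blind forecast of 2.25 Å for C8-C2 at the transition state was 0.12 Å too short, which counts as a hit.

How high does the chair lie? A convention is needed for that: unless something else is named, an energy here is an electronic energy with zero-point energy at B3LYP-D3(BJ)/def2-SVP in the gas phase, and a barrier is counted from the reactant at its lowest located minimum. The climb comes out as a 24.8 kcal/mol barrier in electronic energy with zero-point energy above the reactant at its lowest located minimum at B3LYP-D3(BJ)/def2-SVP in the gas phase. On the height of this climb, the blind forecast of 26.0 kcal/mol for the barrier in electronic energy with zero-point energy above the reactant at its lowest located minimum at B3LYP-D3(BJ)/def2-SVP in the gas phase was 1.2 kcal/mol too high, which counts as a hit. The product side is reached with a -19.0 kcal/mol reaction energy in electronic energy with zero-point energy between the separate, relaxed molecules of the two sides at B3LYP-D3(BJ)/def2-SVP in the gas phase.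

The remaining question is how far the bonding has changed at the saddle point. For what follows, charges are IAO charges and bond orders are Wiberg bond orders in the IAO basis. The optimised structure shows a C8-C2 bond order of 0.30 at the transition state and an O7-C6 bond order of 0.44. Among the four bonds of the shifting double-bond system, the calculation finds a C4-O7 bond order of 1.38 and a C6-C5 bond order of 1.38. The other two show a C8-C4 bond order of 1.48 and a C5-C2 bond order of 1.55. Counted as progress, C8-C2 has covered 31% of the way to its product bond order, and O7-C6 has covered 53% of the way to its product bond order. By this measure, breaking runs ahead of forming, and the two are less synchronous than the forecaster expected. In the average, the two forming and breaking bonds have made 42% of their change in bond order on average. As to the place of the saddle point between the two ends, the blind forecast that the transition state would be central holds: this is a central transition state.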